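The drawn structures come first: `c1cc(ccc1)-c1nc2n(c(n(c(=O)c2n1C)C[CH:8]=[CH2:1])=O)C.c1c([C:9]#[N+:5][O-:3])ccc(c1)F>>c1cc(ccc1F)[C:9]1[CH2:1][C@@H:8](Cn2c(n(c3c(c2=O)n(C)c(-c2ccccc2)n3)C)=O)[O:3][N:5]=1`. On the substrate, C1 is a methylene end with two hydrogens, double-bonded to C8. C8 bears one hydrogen and a methylene group, and that group links it to a ring nitrogen flanked by two carbonyl groups. On the fluorophenyl nitrile oxide, C9 carries the fluorophenyl ring and is triply bonded to N5. N5 bears a formal positive charge, and O3, bonded to N5, bears a formal negative charge.

This is a cycloaddition of a nitrile oxide to a terminal alkene.

Which bonds must change? Two bonds form: C1-C9 and C8-O3. C1-C8 falls to a single bond, and in the product C9-N5 is drawn as a double bond. The product carries a new five-membered ring.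

How close are the atoms of the two new bonds at the saddle point? The computed structure has C1-C9 at 2.15 Å and C8-O3 at 2.28 Å in the transition structure. Set beside these are C1-C9 measuring 1.51 Å at the product end of the path and C8-O3 measuring 1.45 Å at the end of the path.

How much bonding do those distances carry? For this question, the charges and the Wiberg bond orders were taken from GFN2-xTB. The two new bonds show a C1-C9 bond order of 0.28 in the transition structure and a C8-O3 bond order of 0.19.

And what of the bonds present in the reactants? The same structure has a C1-C8 bond order of 1.68 at the transition state, a C9-N5 bond order of 2.05 and an N5-O3 bond order of 1.39.

Which partner gives electrons to the other? In the calculation, the substrate has given up electron density at the transition state, and the fluorophenyl nitrile oxide has taken up electron density at the saddle point.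

What is the barrier?

The source of both energies and geometries is a neural network potential, OrbMol v2. The potential was fitted to ωB97M-V with def2-TZVPD. Geometries and energies both carry a correction from a small network trained on similar steps at the potential's target DFT level. Counting starts at the separate molecules, with gas-phase electronic energy. For this step the computation gives an activation barrier of 11.0 kcal/mol. A single starting conformer lies behind the barrier.

Where do the two sides of the step stand? They are separated by a -56.8 kcal/mol reaction energy between the separate, relaxed molecules of the two sides.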